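`C/[CH:3]=[CH:6]/[CH:9]=[CH2:7].N#C/[CH:1]=[CH:2]/Cl>>C[C@H:3]1[CH:6]=[CH:9][CH2:7][C@H:1](C#N)[C@H:2]1Cl`

`CO/[CH:3]=[CH:6]/[CH:9]=[CH2:7].N#C/[CH:1]=[CH:2]/Cl>>CO[C@@H:3]1[CH:6]=[CH:9][CH2:7][C@@H:1](C#N)[C@@H:2]1Cl`

The two reactions drawn here belong to one class: read from left to right, each is a Diels-Alder reaction.

The methyl member and the methoxy member use the same alkene: two carbons, C1 and C2, joined by a double bond, with a cyano group on C1 and a chlorine on C2, drawn trans. Both also use the same four-carbon diene chain, running C3, C6, C9, C7, with double bonds at C6-C3 and C7-C9 and a plain methylene end at C7. Two bonds form in each reaction: C7-C1 and C3-C2. No sigma bond breaks. C1-C2 drops to a single bond, as do C6-C3 and C7-C9, and C9-C6 rises to a double bond. The one change between the two reactions sits on C3, an atom that gains a bond: the methyl member carries a methyl group there, and the methoxy member a methoxy group, attached to C3 through its oxygen. Each product is a cyclohexene, a six-membered carbon ring with its one double bond between C6 and C9. Going round the ring, C1 holds the cyano group, C2 the chlorine and C3 the methyl or methoxy group, and these three neighbouring carbons are drawn as stereocentres.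

Electronic energy and the gas phase hold for every barrier here; both members' barriers are counted from the separated molecules; no structure is optimised anew for either level: the geometries are those of B3LYP-D3(BJ)/def2-SVP; gaps of 1.0 kcal/mol or less are left uncalled. At B3LYP-D3(BJ)/def2-SVP the calculation gives 13.4 kcal/mol for the methyl member and 14.5 kcal/mol for the methoxy member, a gap of 1.1 kcal/mol with the methyl member as the lower. At ωB97M-V/def2-TZVP one finds a barrier of 19.4 kcal/mol for the methyl member and of 20.7 kcal/mol for the methoxy member; the gap is 1.3 kcal/mol, and the lower barrier is the methyl member's. Going from B3LYP-D3(BJ)/def2-SVP to ωB97M-V/def2-TZVP, the barrier of the methyl member moves by +6.0 kcal/mol, that of the methoxy member by +6.2 kcal/mol: the gap (the methoxy member's barrier less the methyl member's) goes from +1.1 kcal/mol to +1.3 kcal/mol and so moves by 0.2 kcal/mol. Across 3,504 counted pairs of 3,747 reactions in this class, barriers move by 6.8 kcal/mol in the median, gaps by 0.4 kcal/mol, each taken without its sign; in eight of ten pairs the gap moves by 0.8 kcal/mol at most; 2,050 of the pairs have a gap that is called at B3LYP-D3(BJ)/def2-SVP: at ωB97M-V/def2-TZVP the order is kept in 1,708 of these, turned round in 3 and too close to call in 339; this pair is one of those counted. When a further pair of the class is taken up, the gap at B3LYP-D3(BJ)/def2-SVP carries over to ωB97M-V/def2-TZVP as it is, within 0.8 kcal/mol in eight cases of ten; against a gap's 0.4 kcal/mol, a barrier's own median move is 6.8 kcal/mol: twice as much or more; none of these numbers says how accurate either level is. This pair's gap moves by 0.2 kcal/mol, within the 0.8 kcal/mol that eight of ten keep; the order of the two holds, with the methyl member the lower at B3LYP-D3(BJ)/def2-SVP as at ωB97M-V/def2-TZVP.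

How often such an estimate holds was counted on some computed cases of the class; for further cases it may hold less often.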